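What has to happen to the bonds in `COC(=O)[C:10]1=[C:3](c2ccccc2)[N:1](C)[C:7](=[O:2])[C:8]1=[O:4]>>COC(=O)[C:10](/[C:3](c1ccccc1)=[N:1]/C)=[C:8]=[O:4].[C-:7]#[O+:2]`, and how high is the barrier for it?

N1-C7 and C7-C8 are the two bonds that have to break, and they are the two ring bonds at C7. As drawn, from left to right, this step is a loss of carbon monoxide from a pyrrole-2,3-dione to an imidoylketene.

Start with the reactant. Its ring has five atoms: N1, C3, C10, C8 and C7, in that order around the ring. Every one of these five is a reacting atom. N1 bears a methyl group, C3 a phenyl group and C10 the methyl ester group. C10-C3 is drawn as the one carbon-carbon double bond of the ring. C7 and C8 are neighbouring carbonyl carbons: C7 carries O2 and is attached to N1, while C8 carries O4 and is attached to C10.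

Now follow the electrons of the drawn structures. With N1-C7 and C7-C8 broken, C7 departs with O2 as a separate molecule of carbon monoxide. C7-O2 rises to a triple bond, drawn with a negative charge on C7 and a positive charge on O2. In what remains, N1-C3 rises to a double bond, C10-C3 drops to a single bond and C8-C10 rises to a double bond. The ring is gone. The open-chain product carries a ketene unit, with C10, C8 and O4 in a row, and C10 now bears the methyl ester group and C3, which has the phenyl group and a double bond to the methyl-bearing N1.

Electronic energies in the gas phase, barriers from the reactant at its lowest located minimum; both levels on geometries from B3LYP-D3(BJ)/def2-SVP. At M06-2X/def2-TZVP this step's barrier is 43.0 kcal/mol, at ωB97M-V/def2-TZVP 43.0 kcal/mol: a move by 0.0 kcal/mol. Among the 176 steps of its class computed alike the median move is +0.1 kcal/mol; between -0.3 kcal/mol and +0.5 kcal/mol lie eight of ten: this step lies inside that span. Between M06-2X/def2-TZVP and ωB97M-V/def2-TZVP the class's median move is small, +0.1 kcal/mol: on a next step of this class computed alike it is the allowance that counts: 0.4 kcal/mol around the barrier at M06-2X/def2-TZVP with the median added, as in eight of ten or more of these steps. This step's own sum, 43.1 kcal/mol, misses its barrier at ωB97M-V/def2-TZVP by 0.1 kcal/mol: within the allowance; with nothing added the two barriers lie 0.0 kcal/mol apart; this step is one of the 176 steps counted.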